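`C[c:5]1[n:4][n:7][n:1](-c2cccc([N+](=O)[O-])c2)[n:2]1`

Which of the bonds C5-N4, N1-N7, C5-N2 and N7-N4 break, and which change in order, in `C[c:5]1[n:4][n:7][n:1](-c2cccc([N+](=O)[O-])c2)[n:2]1>>C[C:5]#[N+:2][N-:1]c1cccc([N+](=O)[O-])c1.[N:4]#[N:7]`?

The step drawn here, read from left to right, is a loss of dinitrogen from a 2,5-disubstituted tetrazole to a nitrile imine.

Two bonds break: C5-N4 and N1-N7. None is drawn as forming. C5-N2 and N7-N4 are ring bonds in the reactant, and both remain in the products with a changed bond order. The two breaks divide the ring into two fragments: N4 and N7 on one side, and C5, N2 and N1 on the other.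

What does the reactant carry at these atoms? It is a five-membered ring of one carbon and four nitrogens, running C5, N4, N7, N1, N2 and back to C5. C5 carries a methyl group. N1 carries a phenyl ring, and that ring bears a nitro group meta to its point of attachment. N2, N4 and N7 carry no substituent. The five ring atoms are drawn with no formal charge.

What is new in the products? N4 and N7 now form a separate molecule of dinitrogen, with N7-N4 drawn as a triple bond and neither atom bound to anything else. The other product is an open chain of methyl group, C5, N2, N1 and nitrophenyl ring. In that chain, C5-N2 is drawn as a triple bond, N2 bears a formal positive charge and N1 bears a formal negative charge.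

Both barriers are electronic energies in the gas phase, counted from the minimum at the reactant end of the path, on geometries from B3LYP-D3(BJ)/def2-SVP.

At B3LYP-D3(BJ)/def2-SVP this step's barrier is 36.9 kcal/mol, at ωB97M-V/def2-TZVP 44.3 kcal/mol: a move by +7.4 kcal/mol.

The 55 steps of its class computed alike show +7.6 kcal/mol in the median for that change, eight of ten between +7.3 kcal/mol and +7.9 kcal/mol: this step lies inside that span.

The barrier at B3LYP-D3(BJ)/def2-SVP with the class's median added came within 0.3 kcal/mol of the barrier at ωB97M-V/def2-TZVP in eight of ten or more of these steps: allow for as much on a next step of the class.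

For this step too the sum came within the allowance: 44.5 kcal/mol, 0.2 kcal/mol from its barrier at ωB97M-V/def2-TZVP; taken as it is, the barrier at B3LYP-D3(BJ)/def2-SVP misses that at ωB97M-V/def2-TZVP by 7.4 kcal/mol; this step is one of the 55 steps counted.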